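`c1cncc([N+:9](=[CH2:8])[CH-:2]/[CH:1]=[CH:6]\[CH3:3])c1>>c1cncc([N:9]([CH3:8])/[CH:2]=[CH:1]\[CH:6]=[CH2:3])c1`

`c1coc([N+:9](=[CH2:8])[CH-:2]/[CH:1]=[CH:6]\[CH3:3])c1>>c1coc([N:9]([CH3:8])/[CH:2]=[CH:1]\[CH:6]=[CH2:3])c1`

The pair shown is made of two reactions of a single class: each time, from left to right as drawn, a [1,6] shift of hydrogen from a methyl group, cis to the dipole on the far carbon of the vinyl group, to the methylene end of a vinyl azomethine ylide, giving an N-methyl-1-aminodiene.

One group separates the two structures: the ring on N9 is a 3-pyridyl group in the 3-pyridyl member and a 2-furyl group in the 2-furyl member. The 3-pyridyl group is a six-membered ring whose nitrogen stands one carbon away from the point of attachment; the 2-furyl group is a five-membered ring whose oxygen is bonded directly to that point. On the left-hand side of each reaction, N9 bears a formal positive charge and a double bond to the methylene carbon C8, while C2 bears a formal negative charge; C2 leads through C1 and C6 to the methyl carbon C3, which holds H3. The right-hand side is an uncharged amine, with C8 now a methyl carbon and C3 a terminal methylene carbon. For both members, H3-C8 forms and H3-C3 breaks. N9-C8 drops to a single bond, as does C6-C1, while C1-C2 and C3-C6 each rise to a double bond. On each side the ring is bonded to N9, an atom of N9-C8, and stands next to C8. C3 lies at the other end of the chain, four bonds from N9.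

Reactants and products keep their gas-phase structures, and the solvent model is applied to these in a single-point calculation; right-hand side less left-hand side, taken between the reactant and the product, each at its lowest located minimum: that is either member's reaction energy; what is compared throughout is the electronic reaction energy at B3LYP-D3(BJ)/def2-SVP; lower means further towards the negative; at 1.0 kcal/mol or less apart, two reaction energies are too close to call.

The 3-pyridyl member's reaction energy in the gas phase amounts to -26.1 kcal/mol, the 2-furyl member's to -28.7 kcal/mol; the difference comes to 2.6 kcal/mol, and the lower value belongs to the 2-furyl member.

Taken in a conductor-like polarizable continuum model of acetonitrile, the reaction energy is -26.7 kcal/mol in the 3-pyridyl member's case and -28.7 kcal/mol in the 2-furyl member's: the 2-furyl member is lower in reaction energy by 2.0 kcal/mol.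

The difference, the 2-furyl member's reaction energy less the 3-pyridyl member's, is itself a reaction energy: that of a formal exchange, the 2-furyl member's reaction run forwards and the 3-pyridyl member's run backwards.

On going from the gas phase to the conductor-like model of acetonitrile the reaction energy of the 3-pyridyl member shifts by -0.6 kcal/mol, the one of the 2-furyl member by 0.0 kcal/mol; the difference reads -2.6 kcal/mol in the gas phase and -2.0 kcal/mol in the conductor-like model of acetonitrile and so changes by 0.6 kcal/mol.

For 58 counted pairs from 63 reactions of the class, a pair's difference changes by a median of 1.3 kcal/mol, against 0.8 kcal/mol for a reaction energy alone, both as sizes; in eight pairs out of ten the change is 2.0 kcal/mol or less; 51 pairs can be ranked in the gas phase, and in the conductor-like model of acetonitrile the ranking is unchanged in 51, reversed in none and lost, as too close, in none; this pair is one of the pairs counted for the class.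

For a pair of the class that was not counted, the difference in the conductor-like model of acetonitrile can be put equal to the one in the gas phase, a rule that is off by 2.0 kcal/mol or less eight times out of ten; of the 51 ranked pairs the ranking survives in 51; single reaction energies are shifted no more than differences in this class: 0.8 kcal/mol against 1.3 kcal/mol in the median; the 2.0 kcal/mol reflects how the differences scatter, not how accurate the continuum model is.

In this pair the difference changes by 0.6 kcal/mol, within the rule's 2.0 kcal/mol; the 2-furyl member stays the lower member, in the gas phase and in the conductor-like model of acetonitrile.

How often such an estimate holds was counted on some computed cases of the class; for further cases it may hold less often.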